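Two bonds have to be made in `C/[N:3]=[N+:4](\C)[N-:6]C1CC1.CO[CH:5]=[CH2:2]>>CO[C@@H:5]1[N:3](C)[N:4](C)[N:6](C2CC2)[CH2:2]1`: N3-C5 and N6-C2. Nothing in the drawing is broken outright, yet two double bonds are spent on the way: N3-N4 drops to a single bond, and C5-C2 drops to a single bond.

The step drawn here, read from left to right, is a 1,3-dipolar cycloaddition of an azimine to an alkene.

Take nothing on trust here and read the atoms one at a time. In `C/[N:3]=[N+:4](\C)[N-:6]C1CC1`, N3 carries a methyl group and the double bond to N4. N4 carries the second methyl group and the formal positive charge, while N6 carries the formal negative charge and the cyclopropyl ring. The chain runs N3, N4, N6, with N4 in the middle and N3 and N6 at its ends. In `CO[CH:5]=[CH2:2]`, C5 bears the methoxy group, C2 is the methylene end, and the double bond joins the two.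

The drawn product `CO[C@@H:5]1[N:3](C)[N:4](C)[N:6](C2CC2)[CH2:2]1` has N3 on C5 and N6 on C2, which closes a ring of five atoms: C5, N3, N4, N6 and C2. N4 sits between N3 and N6 in that ring, each joined to it by a single bond. C2 is now a ring methylene bonded to N6, and C5 a ring carbon bonded to N3 and C2, with its hydrogen and its methoxy group. Each methyl group stays on its nitrogen, the cyclopropyl ring stays on N6, and no formal charge remains. The transition state on this path is endo, with methoxy as the reference group, and the reacting atoms in it form a ring of five atoms.

A careful reader asks first what the figures stand on. What follows is electronic energy at B3LYP-D3(BJ)/def2-SVP in the gas phase, with each barrier counted from the complex of the two partners, wherever nothing else is named. The charges are IAO charges and the bond orders are of Wiberg's kind, in the IAO basis.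

What do N3-C5 and N6-C2 show at a point on the climb? At 24% of the stretch of the path in which the bonds change, the electronic energy at B3LYP-D3(BJ)/def2-SVP in the gas phase is 15.1 kcal/mol above the complex of the two partners, with N3-C5 at 2.37 Å (bond order 0.15), N6-C2 at 2.36 Å (0.16).

Where does the transition state lie? The transition state comes at 46% of the stretch of the path in which the bonds change. Is that early or late, judged by the forming bonds? Early or late is judged here by the bond orders: on average the two forming bonds have come 40% of their way at the transition state (early under 40%, late over 60%), which makes it central; the place on the way, in per cent of the stretch, is a second measure.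

And how high is it? The calculation finds a barrier of 20.8 kcal/mol above the complex of the two partners, in electronic energy at B3LYP-D3(BJ)/def2-SVP in the gas phase. Beside it stands a barrier of 24.0 kcal/mol above the complex of the two partners, in electronic energy at ωB97M-V/def2-TZVP//B3LYP-D3(BJ)/def2-SVP in the gas phase.

What do N3-C5 and N6-C2 show beyond the transition state? At 98% of the stretch of the path in which the bonds change, the electronic energy at B3LYP-D3(BJ)/def2-SVP in the gas phase is 17.7 kcal/mol below the complex of the two partners, with N3-C5 at 1.57 Å (bond order 0.93), N6-C2 at 1.55 Å (0.95). The path goes on beyond the point at 98% of that stretch: the energy there is still 7.7 kcal/mol above the minimum at the product end of the path. The step has a reaction energy that comes to -25.4 kcal/mol between the minima at the two ends of the path, in electronic energy at B3LYP-D3(BJ)/def2-SVP in the gas phase.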